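The question asks how high the barrier of `COC[N:5]=[N+:3]=[N-:1].CC(C)[C:8](C)=[CH2:4]>>COC[N:5]1[N:3]=[N:1][CH2:4][C@:8]1(C)C(C)C` is, and what that number depends on. As drawn, N5 of the azide carries the methoxymethyl group, with N3 in the middle of the chain and N1 at its free end. The alkene has a methylene end, C4, and its other carbon, C8, bears a methyl and an isopropyl group. The step drawn here, read from left to right, is a 1,3-dipolar cycloaddition of an azide to an alkene. N5-C8 and N1-C4 are the two new bonds, and they close a five-membered ring of N5, N3, N1, C4 and C8. C8-C4 drops to a single bond and N5-N3 drops to a single bond.

From these structures one would expect a barrier on the high side for a cycloaddition. The forecaster reasoned that an alkyl azide is a weak dipole with a wide gap to ordinary alkenes. It reasoned that this alkene gains no activation from conjugation. The new bond at C8 should push the barrier further up. For the energy of the whole step, the forecaster reasoned that two pi bonds are traded for two sigma bonds. It thought that the azide would give up some stabilisation. An exothermic step would be expected, and the new quaternary centre at C8 should trim the gain.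

Here the level is ωB97M-V/def2-TZVP//B3LYP-D3(BJ)/def2-SVP in the gas phase, energies are told in electronic energy and a barrier is measured from the separated molecules, save where something else is named. For this step the calculation gives a barrier of 19.5 kcal/mol at ωB97M-V/def2-TZVP//B3LYP-D3(BJ)/def2-SVP in the gas phase, in electronic energy, above the separated molecules. The blind forecast of 25.0 kcal/mol for the barrier in electronic energy above the separated molecules at ωB97M-V/def2-TZVP//B3LYP-D3(BJ)/def2-SVP in the gas phase turned out 5.5 kcal/mol too high.

The same saddle point can be quoted at other levels. Level after level on the same structures (the saddle point and the minima on both sides, from B3LYP-D3(BJ)/def2-SVP), the barrier in electronic energy above the separated molecules in the gas phase reads 12.5 kcal/mol at B3LYP-D3(BJ)/def2-SVP, 21.1 kcal/mol at B3LYP/6-31G(d), 18.5 kcal/mol at M06-2X/6-311+G(d,p), 18.3 kcal/mol at ωB97X-D/6-311+G(d,p) and 19.5 kcal/mol at ωB97M-V/def2-TZVP. Each of these can be set against the level that produced the geometries. From B3LYP-D3(BJ)/def2-SVP to B3LYP/6-31G(d)//B3LYP-D3(BJ)/def2-SVP the barrier, counted from the separated molecules, rises by 8.6 kcal/mol; both barriers are in electronic energy in the gas phase. Next, from B3LYP-D3(BJ)/def2-SVP to M06-2X/6-311+G(d,p)//B3LYP-D3(BJ)/def2-SVP the barrier, counted from the separated molecules, rises by 6.0 kcal/mol; both barriers are in electronic energy in the gas phase. In the third pairing, from B3LYP-D3(BJ)/def2-SVP to ωB97X-D/6-311+G(d,p)//B3LYP-D3(BJ)/def2-SVP the barrier, counted from the separated molecules, rises by 5.8 kcal/mol; both barriers are in electronic energy in the gas phase.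

Continuum media come last. Moving to the continuum media, the barrier, counted from the separated molecules, moves by 0.9 kcal/mol on the way from the gas phase into a conductor-like polarizable continuum model of acetonitrile, at B3LYP-D3(BJ)/def2-SVP, in electronic energy: the two values count as about the same. With the other model of that solvent, the barrier, counted from the separated molecules, moves by 0.4 kcal/mol on the way from the gas phase into the SMD (solvation model based on density) continuum model of acetonitrile, at B3LYP-D3(BJ)/def2-SVP, in electronic energy: the two values count as about the same. For the second solvent, the barrier, counted from the separated molecules, moves by 0.6 kcal/mol on the way from the gas phase into a conductor-like polarizable continuum model of toluene, at B3LYP-D3(BJ)/def2-SVP, in electronic energy: the two values count as about the same. Its other model completes the set: the barrier, counted from the separated molecules, moves by 0.7 kcal/mol on the way from the gas phase into the SMD (solvation model based on density) continuum model of toluene, at B3LYP-D3(BJ)/def2-SVP, in electronic energy: the two values count as about the same.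

Where the step leads is the remaining point. The path has a -25.2 kcal/mol reaction energy at B3LYP-D3(BJ)/def2-SVP in the gas phase, in electronic energy, between the minima at the two ends of the path. The same ends give a -29.2 kcal/mol reaction energy at ωB97M-V/def2-TZVP//B3LYP-D3(BJ)/def2-SVP in the gas phase, in electronic energy, between the minima at the two ends of the path. The separated molecules give a -32.4 kcal/mol reaction energy at ωB97M-V/def2-TZVP//B3LYP-D3(BJ)/def2-SVP in the gas phase, in electronic energy, between the separate, relaxed molecules of the two sides. The blind forecast of -22.0 kcal/mol for the reaction energy in electronic energy between the separate, relaxed molecules of the two sides at ωB97M-V/def2-TZVP//B3LYP-D3(BJ)/def2-SVP in the gas phase turned out 10.4 kcal/mol too high.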